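Read the structures before any energy: `C/[N:5]=[N+:8](\C)[N-:3]C(=O)C(F)(F)F.c1csc([C:7]#[CH:6])c1>>C[N:5]1[N:8](C)[N:3](C(=O)C(F)(F)F)[C:7](c2cccs2)=[CH:6]1`. On the left, N5 carries a methyl group and is drawn double-bonded to N8. N8 carries the second methyl group and the formal positive charge, and N3 carries the formal negative charge and the trifluoroacetyl group. In the alkyne, C7 bears the thiophene ring, joined through the ring carbon next to sulfur, and C6 bears only hydrogen.

As drawn, from left to right, this step is a 1,3-dipolar cycloaddition of an azimine to an alkyne.

Two bonds form, N5-C6 and N3-C7, while N5-N8 drops to a single bond and C6-C7 drops to a double bond. The saddle point and the minima on both sides were optimised at B3LYP-D3(BJ)/def2-SVP, and every other level below is a single point on those geometries. At the saddle point the reacting atoms form a ring of five atoms. What has to be known? How high is the barrier on the way to the product, and how far does that number differ from level to level?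

Barriers are counted from the separated molecules; unless something else is named they are given in electronic energy, in the gas phase, at B3LYP-D3(BJ)/def2-SVP. The reference for everything below is a barrier in electronic energy above the separated molecules at B3LYP-D3(BJ)/def2-SVP in the gas phase that comes to 5.0 kcal/mol. Does that number belong to one basis set? Changing the basis set alone gives a barrier in electronic energy above the separated molecules at B3LYP-D3(BJ)/def2-TZVP//B3LYP-D3(BJ)/def2-SVP in the gas phase that comes to 11.3 kcal/mol. And with another functional on the original basis set? There the calculation reaches a barrier in electronic energy above the separated molecules at PBE0-D3(BJ)/def2-SVP//B3LYP-D3(BJ)/def2-SVP in the gas phase that comes to 4.5 kcal/mol. A third functional, still on that basis set, brings a barrier in electronic energy above the separated molecules at ωB97X-D/def2-SVP//B3LYP-D3(BJ)/def2-SVP in the gas phase that comes to 8.9 kcal/mol. Two levels remain, each differing from the geometry's own in both functional and basis set. One of them yields a barrier in electronic energy above the separated molecules at M06-2X/6-31G(d)//B3LYP-D3(BJ)/def2-SVP in the gas phase that comes to 8.7 kcal/mol. The other yields a barrier in electronic energy above the separated molecules at ωB97M-V/def2-TZVP//B3LYP-D3(BJ)/def2-SVP in the gas phase that comes to 13.1 kcal/mol.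

Now the far end of the path: what separates the two sides once each molecule has relaxed? The reference here is a reaction energy of -63.4 kcal/mol in electronic energy between the separate, relaxed molecules of the two sides at B3LYP-D3(BJ)/def2-SVP in the gas phase. The change of basis set alone brings a reaction energy of -52.0 kcal/mol in electronic energy between the separate, relaxed molecules of the two sides at B3LYP-D3(BJ)/def2-TZVP//B3LYP-D3(BJ)/def2-SVP in the gas phase. The second functional gives a reaction energy of -71.5 kcal/mol in electronic energy between the separate, relaxed molecules of the two sides at PBE0-D3(BJ)/def2-SVP//B3LYP-D3(BJ)/def2-SVP in the gas phase. The third gives a reaction energy of -69.4 kcal/mol in electronic energy between the separate, relaxed molecules of the two sides at ωB97X-D/def2-SVP//B3LYP-D3(BJ)/def2-SVP in the gas phase. Then come the two remaining levels, with a reaction energy of -66.4 kcal/mol in electronic energy between the separate, relaxed molecules of the two sides at M06-2X/6-31G(d)//B3LYP-D3(BJ)/def2-SVP in the gas phase. The list closes with a reaction energy of -60.4 kcal/mol in electronic energy between the separate, relaxed molecules of the two sides at ωB97M-V/def2-TZVP//B3LYP-D3(BJ)/def2-SVP in the gas phase.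

Only now comes the question of distance: how far does each barrier stand from the reference? Take the basis set: going from B3LYP-D3(BJ)/def2-SVP to B3LYP-D3(BJ)/def2-TZVP//B3LYP-D3(BJ)/def2-SVP, in electronic energy in the gas phase, raises the barrier, counted from the separated molecules, by 6.3 kcal/mol. For the second functional, going from B3LYP-D3(BJ)/def2-SVP to PBE0-D3(BJ)/def2-SVP//B3LYP-D3(BJ)/def2-SVP, in electronic energy in the gas phase, moves the barrier, counted from the separated molecules, by 0.6 kcal/mol, which counts as about the same. For the third, going from B3LYP-D3(BJ)/def2-SVP to ωB97X-D/def2-SVP//B3LYP-D3(BJ)/def2-SVP, in electronic energy in the gas phase, raises the barrier, counted from the separated molecules, by 3.9 kcal/mol. Of the two levels that differ in both respects, the one answer is that going from B3LYP-D3(BJ)/def2-SVP to M06-2X/6-31G(d)//B3LYP-D3(BJ)/def2-SVP, in electronic energy in the gas phase, raises the barrier, counted from the separated molecules, by 3.7 kcal/mol. The other is that going from B3LYP-D3(BJ)/def2-SVP to ωB97M-V/def2-TZVP//B3LYP-D3(BJ)/def2-SVP, in electronic energy in the gas phase, raises the barrier, counted from the separated molecules, by 8.1 kcal/mol.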